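`C[Si](C)(C)c1cc[n:5]cc1.[CH2:7]1[O:1][O:6]1`

Question: along the path of this step, which bonds change, in what order, and how high is the barrier?

N5 is the ring nitrogen of the pyridine `C[Si](C)(C)c1cc[n:5]cc1`, flanked by two ring carbons, and a trimethylsilyl group sits on the ring carbon opposite N5. O1 belongs to the three-membered ring of `[CH2:7]1[O:1][O:6]1`, where it is bonded to O6 and to C7. C7 is a methylene carbon, and it is bonded to O6 as well. The step as drawn is `C[Si](C)(C)c1cc[n:5]cc1.[CH2:7]1[O:1][O:6]1>>C[Si](C)(C)c1cc[n+:5]([O-:1])cc1.[CH2:7]=[O:6]`. As drawn, from left to right, this step is an oxidation of a pyridine at nitrogen to its N-oxide by a dioxirane. N5-O1 forms, O1-O6 and O1-C7 break, and O6-C7 rises to a double bond.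

From the structures one would expect the nitrogen lone pair to attack O1 along the axis of the oxygen-oxygen bond. As N5 approaches, O1-O6 should lengthen and break, with the electron pair settling on O6. Since the nucleophile should displace along that bond, O1-O6 should change first and O1-C7 should break afterwards. The forecaster reasoned that the weak peroxide bond would make the transfer strongly exothermic. It expected a barrier of the order of an amine's attack on a peroxide. The transition state should come early for the same reason. After that single transition state the descent would run in two stages.

The setting, unless another is named: electronic energy, B3LYP-D3(BJ)/def2-SVP, the gas phase, with a barrier measured from the complex of the two partners. The bond orders are of Wiberg's kind, in the IAO basis. Look at N5 and at the ring bonds of O1: 23% of the way along the stretch of the path in which the bonds change, the electronic energy at B3LYP-D3(BJ)/def2-SVP in the gas phase lies 12.5 kcal/mol above the complex of the two partners; N5-O1 measures 2.01 Å (bond order 0.25), O1-O6 measures 1.73 Å (0.70), O1-C7 measures 1.38 Å (0.95).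

Where does the transition state lie? The transition state is reached at 44% of the stretch of the path in which the bonds change. On its position, measured by the bonds, the blind forecast that the transition state would be early holds: judged by how far the bond changes have come at the transition state, 36% on average (under 40% early, over 60% late), the transition state is early; the per cent of the stretch says where it lies on the way, which is another measure.

How high is the climb? In the calculation it comes out as a 24.4 kcal/mol barrier at ωB97M-V/def2-TZVP//B3LYP-D3(BJ)/def2-SVP in the gas phase, in electronic energy, above the complex of the two partners. Along the path itself the climb is a 15.7 kcal/mol barrier at B3LYP-D3(BJ)/def2-SVP in the gas phase, in electronic energy, above the complex of the two partners. The blind forecast of 12.0 kcal/mol for the barrier in electronic energy above the complex of the two partners at B3LYP-D3(BJ)/def2-SVP in the gas phase proved 3.7 kcal/mol too low.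

Do the two bonds that O1 loses change together or one after the other? O1-O6 has made half of its change by 40% of the stretch of the path in which the bonds change, and O1-C7 has made half of its change by 69% of that stretch. For the sequence of these two, the blind forecast that O1-O6 would change before O1-C7 along the path holds: along the path O1-C7 lags behind O1-O6. Regarding the shape of the path, the forecast that the path would run in two stages does not hold: along the path the bonds change in one stage.

Next, the bonds to read are N5-O1 and O1-C7: 77% of the way along the stretch of the path in which the bonds change, the electronic energy at B3LYP-D3(BJ)/def2-SVP in the gas phase lies 7.9 kcal/mol below the complex of the two partners; N5-O1 measures 1.40 Å (bond order 1.07), O1-O6 measures 2.27 Å (0.10), O1-C7 measures 1.72 Å (0.41). The path goes on beyond the point at 77% of that stretch: the energy there is still 29.8 kcal/mol above the minimum at the product end of the path. The calculation gives a -37.7 kcal/mol reaction energy at B3LYP-D3(BJ)/def2-SVP in the gas phase, in electronic energy, between the minima at the two ends of the path.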